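A: In `C/[C:4]([N:2]=[N+:1]=[N-:5])=[N:9]\c1ccc(-c2c(F)c(F)c(F)c(F)c2F)cc1>>C[c:4]1[n:2][n:1][n:5][n:9]1-c1ccc(-c2c(F)c(F)c(F)c(F)c2F)cc1` one bond has to be made, N9-N5, and none has to be broken outright.

B: What stands at the two ends of that bond?

A: N9 is the nitrogen that carries the aryl group and is drawn double-bonded to C4. N5 is the terminal nitrogen of the azide chain, which runs from C4 through N2 and N1 to N5.

B: So the two ends belong to one molecule. How are they linked?

A: C4 holds the methyl group, N9 and N2, so N9 and N5 are the two ends of a chain of five atoms, and joining them closes a ring.

B: And the ring as drawn in the product?

A: The product, `Cc1nnnn1-c1ccc(-c2c(F)c(F)c(F)c(F)c2F)cc1`, has a five-membered ring of one carbon and four nitrogens.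

B: Is N9 placed to reach N5 in the reactant as drawn?

A: The double bond is drawn with the aryl group cis to the methyl group, so the azide chain stands on the side of N9 that bears no substituent.

B: What becomes of the other bonds at C4?

A: In the reactant C4-N2 is drawn single and N9-C4 double. With the ring written in localised bonds, C4-N2 rises to a double bond and N9-C4 drops to a single bond.

B: What of the bonding at N9 and the formal charges?

A: N9 has gone from two neighbours to three, namely C4, N5 and the aryl carbon. The reactant is drawn with a plus on N1 and a minus on N5, and the product is drawn with no formal charges.

B: And the two aryl rings?

A: The benzene ring stays on N9 and holds the pentafluorophenyl ring at its para position. No bond of either ring is among those that change.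

B: How high is the way from the open chain to the ring?

A: No structure was relaxed in a solvent: each number there rests on single points at the gas-phase geometries and is set against the gas phase; energies are electronic, at B3LYP-D3(BJ)/def2-SVP, the barrier counted from the minimum at the reactant end of the path; 0.5 kcal/mol or less counts as about the same.

A: For the closure of the ring the calculation gives a barrier of 14.5 kcal/mol in the gas phase.

B: Acetonitrile lowers the barrier by 0.7 kcal/mol in the conductor-like model and lowers it by 1.4 kcal/mol in SMD.

A: Toluene lowers the barrier by 0.4 kcal/mol in the conductor-like model and lowers it by 1.0 kcal/mol in SMD: the first counts as about the same as in the gas phase.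

B: Acetonitrile and toluene leave the barrier about where the other does, 0.3 kcal/mol apart, both in the conductor-like model.

A: By charge is meant the IAO charge.

B: The labelled atoms are C4 and N9 of the drawn double bond and N2, N1 and N5 of the azide chain, and the bonds that change at them are N9-N5, C4-N2, N9-C4, N2-N1 and N1-N5.

A: Signs aside, the labelled atoms bear 0.26 e less charge at the transition state than at the reactant end of the path.

A: In every 100 steps computed alike whose labelled atoms bear over 0.10 e less charge, signs aside, at the transition state, acetonitrile in the conductor-like model lowers the barrier in 30, raises it in 35 and leaves it about the same in 35: this step belongs to the 30 with the lower barrier; in SMD acetonitrile lowers this step's barrier.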